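`C[CH:2]=O.C=[C:5]=[C:3](C)N`

Read the groups off the drawing: the aldehyde carbon C2 carries a methyl group, and the allene end C3 carries a methyl group and an amino group, in `C[CH:2]=O.C=[C:5]=[C:3](C)N>>C=[CH:5][C@:3](C)(N)[C:2](C)=O`.

A carbon-carbon bond forms, a carbon-hydrogen bond forms, a carbon-hydrogen bond breaks and a carbon-carbon double bond becomes a single bond: this pattern the step shares with the other members of its class, steps that start from two molecules, all from a public data set, all recomputed alike. Of a structure only the changing bonds, and which of them have an atom in common, decide on membership; 10 non-hydrogen atoms is the largest member's size.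

The aldehyde is acetaldehyde: C2 is double-bonded to oxygen and holds one hydrogen, H2. Its partner is an allene, three carbons in a row, with C5 in the middle, double-bonded to C3 on one side and to a methylene end on the other. As drawn, neither C3 nor C5 carries a hydrogen. C2-H2 breaks, and C5-H2 forms at the central allene carbon. In the same step C3-C2 forms, joining the aldehyde carbon to the carbon that holds the amino group, and C3-C5 drops to a single bond. At the saddle point the reacting atoms form a ring of four atoms: C2, H2, C5 and C3. In the product C3 is a stereocentre bearing methyl, amino, acetyl and vinyl groups, C5 bears the former H2 as the inner carbon of that vinyl group, and C2 is a ketone carbon.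

Both barriers are electronic energies in the gas phase, counted from the separated molecules, on geometries from B3LYP-D3(BJ)/def2-SVP. Between B3LYP-D3(BJ)/def2-SVP and ωB97M-V/def2-TZVP this step's barrier moves by +3.3 kcal/mol: from 50.7 kcal/mol to 54.0 kcal/mol. That move has a median of +3.6 kcal/mol in its class (86 steps computed alike) and runs from +1.1 kcal/mol to +5.8 kcal/mol in eight of ten: this step lies inside that span. Take the barrier at B3LYP-D3(BJ)/def2-SVP of a next step computed alike and add the median of its class; the barrier at ωB97M-V/def2-TZVP should lie within 2.5 kcal/mol of that: it held in eight of ten or more of these steps. With nothing added this step's barrier at B3LYP-D3(BJ)/def2-SVP lies 3.3 kcal/mol from the one at ωB97M-V/def2-TZVP; the class's median brings it to 54.3 kcal/mol, which is 0.3 kcal/mol off: within the allowance. This step is itself among the 86 steps counted.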